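`COC[C@@:3]1(C)[C:7](=O)[CH:9]=[C:8]1C`

The question is how high the barrier of the step below stands, and how far that number differs across five levels of theory. C3 carries a methyl group and a methoxymethyl group, C8 carries a methyl group, C9 carries one hydrogen, and C7 is the carbonyl carbon; these four atoms make up a four-membered ring. The reaction as drawn is `COC[C@@:3]1(C)[C:7](=O)[CH:9]=[C:8]1C>>COC/[C:3](C)=[C:8](\C)[CH:9]=[C:7]=O`. Comparing the two sides, C7-C3 breaks, C7-C9 rises to a double bond, C8-C3 rises to a double bond, and C9-C8 drops to a single bond. The oxygen stays on C7, and C3 and C8 keep their groups.

As drawn, from left to right, this step is an electrocyclic ring opening of a cyclobutenone to a vinylketene.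

The saddle point and the minima on both sides were optimised at B3LYP-D3(BJ)/def2-SVP, and each other level here is a single point on those geometries. What height does the barrier have at each level, and what reaction energy stands beside it? Barriers are counted from the reactant at its lowest located minimum; unless something else is named they are given in electronic energy, in the gas phase, at B3LYP-D3(BJ)/def2-SVP. The ring opening meets a barrier of 29.0 kcal/mol in electronic energy above the reactant at its lowest located minimum at B3LYP-D3(BJ)/def2-SVP in the gas phase. For the whole step the calculation then has a 1.8 kcal/mol reaction energy in electronic energy between the separate, relaxed molecules of the two sides at B3LYP-D3(BJ)/def2-SVP in the gas phase.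

What does B3LYP/def2-SVP give on those geometries? Its single point yields a barrier of 30.4 kcal/mol in electronic energy above the reactant at its lowest located minimum at B3LYP/def2-SVP//B3LYP-D3(BJ)/def2-SVP in the gas phase. The same single point has a 2.2 kcal/mol reaction energy in electronic energy between the separate, relaxed molecules of the two sides at B3LYP/def2-SVP//B3LYP-D3(BJ)/def2-SVP in the gas phase. Set against B3LYP-D3(BJ)/def2-SVP, B3LYP/def2-SVP//B3LYP-D3(BJ)/def2-SVP raises the barrier, counted from the reactant at its lowest located minimum, by 1.5 kcal/mol, both in electronic energy in the gas phase.

Which numbers belong to PBE0-D3(BJ)/def2-TZVP? Here the ring opening comes out with a barrier of 30.9 kcal/mol in electronic energy above the reactant at its lowest located minimum at PBE0-D3(BJ)/def2-TZVP//B3LYP-D3(BJ)/def2-SVP in the gas phase. Beside it stands a 3.6 kcal/mol reaction energy in electronic energy between the separate, relaxed molecules of the two sides at PBE0-D3(BJ)/def2-TZVP//B3LYP-D3(BJ)/def2-SVP in the gas phase. Set against B3LYP-D3(BJ)/def2-SVP, PBE0-D3(BJ)/def2-TZVP//B3LYP-D3(BJ)/def2-SVP raises the barrier, counted from the reactant at its lowest located minimum, by 1.9 kcal/mol, both in electronic energy in the gas phase.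

The next name to ask about is M06-2X/6-31G(d). Its single point carries a barrier of 32.4 kcal/mol in electronic energy above the reactant at its lowest located minimum at M06-2X/6-31G(d)//B3LYP-D3(BJ)/def2-SVP in the gas phase. For the whole step there is a 3.6 kcal/mol reaction energy in electronic energy between the separate, relaxed molecules of the two sides at M06-2X/6-31G(d)//B3LYP-D3(BJ)/def2-SVP in the gas phase. Set against B3LYP-D3(BJ)/def2-SVP, M06-2X/6-31G(d)//B3LYP-D3(BJ)/def2-SVP raises the barrier, counted from the reactant at its lowest located minimum, by 3.4 kcal/mol, both in electronic energy in the gas phase.

What, finally, does ωB97X-D/6-311+G(d,p) give on those geometries? There the ring opening meets a barrier of 33.9 kcal/mol in electronic energy above the reactant at its lowest located minimum at ωB97X-D/6-311+G(d,p)//B3LYP-D3(BJ)/def2-SVP in the gas phase. The step carries a 5.2 kcal/mol reaction energy in electronic energy between the separate, relaxed molecules of the two sides at ωB97X-D/6-311+G(d,p)//B3LYP-D3(BJ)/def2-SVP in the gas phase. Set against B3LYP-D3(BJ)/def2-SVP, ωB97X-D/6-311+G(d,p)//B3LYP-D3(BJ)/def2-SVP raises the barrier, counted from the reactant at its lowest located minimum, by 4.9 kcal/mol, both in electronic energy in the gas phase.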